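`CC(C)(C)[C@H]1C[C@H:6]2[N:9]=[N:5][C@@H:3]1[CH:7]=[N:8]2>>CC(C)(C)[C@H]1C[CH:6]=[N:8][CH:7]=[CH:3]1.[N:5]#[N:9]`

`COC(=O)[C@@H]1C[C@@H:6]2[N:9]=[N:5][C@H:3]1[CH:7]=[N:8]2>>COC(=O)[C@@H]1C[CH:6]=[N:8][CH:7]=[CH:3]1.[N:5]#[N:9]`

The two reactions drawn here belong to one class: read from left to right, each is a retro-Diels-Alder loss of dinitrogen from the bridged adduct of an azine and an alkene or allene.

One swap separates the two structures: the tert-butyl member carries a tert-butyl group where the methoxycarbonyl member carries a methoxycarbonyl group, and the labelled atoms are the same in both. Note to self, the skeleton: each reactant is a bicycle with C3 and C6 as bridgeheads, joined by three two-atom bridges. One bridge is N5 and N9, double-bonded to each other. Another is C7 and N8, also joined by a double bond. The third is two unlabelled carbons: a methylene on C6 and the substituted carbon on C3. The swapped group sits on that substituted carbon, so it is next to C3, a reacting atom, and on no reacting atom itself. The bond changes are the same in both members. C3-N5 breaks and N9-C6 breaks. C3-C7 rises to a double bond, C6-N8 rises to a double bond, and N8-C7 drops to a single bond. N5 and N9 end up as dinitrogen, with a triple bond between them. The other product is a six-membered ring of N8, C7, C3, C6, the methylene and the substituted carbon, which still carries its group.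

Each structure is optimised at B3LYP-D3(BJ)/def2-SVP, and the harmonic frequencies are computed on it at the same level; either member's barrier starts from the reactant at its lowest located minimum; a gap is called only where it is larger than 1.0 kcal/mol; the numbers compared are barriers at B3LYP-D3(BJ)/def2-SVP in the gas phase; a zero-point-corrected energy holds the electronic energy and the zero-point energy of the harmonic vibrations.

In electronic energy, the tert-butyl member has a barrier of 9.3 kcal/mol and the methoxycarbonyl member one of 7.4 kcal/mol, a gap of 1.9 kcal/mol with the methoxycarbonyl member as the lower.

The tert-butyl member comes to a barrier of 7.3 kcal/mol in the zero-point-corrected energy, the methoxycarbonyl member to one of 5.4 kcal/mol; the methoxycarbonyl member's is the lower by 1.9 kcal/mol.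

Between electronic energy and the zero-point-corrected energy the two barriers move by -2.0 kcal/mol (the tert-butyl member) and -2.0 kcal/mol (the methoxycarbonyl member); the gap, the methoxycarbonyl member's barrier less the tert-butyl member's, stays at -1.9 kcal/mol: unchanged to the tenth.

Taking the counted pairs of the class together, 416 pairs of 385 reactions, 1.9 kcal/mol is the median size of a barrier's move and 0.1 kcal/mol that of a gap's; eight of ten gaps move by 0.1 kcal/mol or less; the order that is called in electronic energy, in 71 pairs, stands in the zero-point-corrected energy in 59, is turned round in none and is too close to call in 12; the class's count takes in this pair too.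

Should a further pair of this class come up, the gap in the zero-point-corrected energy is estimated as the gap in electronic energy, plus or minus 0.1 kcal/mol in eight cases of ten; against a gap's 0.1 kcal/mol, a barrier's own median move is 1.9 kcal/mol: twice as much or more; the 0.1 kcal/mol comes from the spread of the gaps' moves and says nothing of the error of the harmonic treatment.

With 0.0 kcal/mol, the move of this pair's gap lies within the allowance of 0.1 kcal/mol; and the order stands: the lower barrier is the methoxycarbonyl member's in electronic energy and in the zero-point-corrected energy.

How often such an estimate holds was counted on some computed cases of the class; for further cases it may hold less often.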